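How close can someone get to this transition state with only the structures to look at?

The forecaster saw the structures, the bonds that change, the level, the medium and the question asked; it saw no number of the calculation. Here is the reaction it had in front of it: `O=c1o[cH:3][cH:8][cH:5][cH:1]1.CO[CH:7]=[CH2:9]>>CO[C@@H:7]1[C@@H:3]2OC(=O)[C@@H:1]([CH:5]=[CH:8]2)[CH2:9]1`. As drawn, from left to right, this step is a Diels-Alder reaction of a 2-pyrone with an alkene. Partner A is `O=c1[cH:1][cH:5][cH:8][cH:3]o1`, which bears C1, C3, C5 and C8, and partner B is `[CH2:9]=[CH:7]OC`, which bears C7 and C9.

Read the drawing slowly. In partner A, C1 stands next to the carbonyl carbon and C3 stands next to the ring oxygen, while C5 and C8 lie between them. In partner B, the methoxy group stands on C7, and C9 is the bare methylene end. Two bonds form, C1-C9 and C3-C7, and C5-C8 rises to a double bond, while C1-C5, C8-C3 and C9-C7 drop to single bonds.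

Now follow the forecaster's reasoning. The forecaster reasoned that the ester group built into the ring would make partner A the electron-poor side. It expected the methoxy group on C7 to make partner B the electron-rich side. The forecaster thought that C9 should carry the largest donor coefficient, and it mistook C1 for the most electrophilic end of the ring's diene, which is in fact C3, next to the ring oxygen. It concluded that C1-C9 should be markedly shorter at the transition state; C3-C7 should lag and stay long. The forecaster argued that the ring would sacrifice some delocalisation, which should raise the barrier. It reasoned that the match between the partners and their mutual attraction should pull the barrier back down. It judged the height of the barrier from that balance. The forecaster pictured one contact well formed and the other only starting; it concluded that the transition state should be central.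

Let us go to the calculation, beginning with the saddle point, which carries a single imaginary frequency of 554i cm-1. Along the path the bonds change in one stage, and along the path C1-C9 and C3-C7 change together.

Take the lengths one contact at a time. The optimised structures place C1-C9 at 1.56 Å at the product end of the path and C1-C9 at 2.13 Å at the transition state. The forecast of 2.12 Å for C1-C9 proved 0.01 Å too short, which counts as a hit. Turning to the two oxygen-bearing carbons, the path has C3-C7 at 1.55 Å at the product end of the path and C3-C7 at 2.17 Å at the transition state. As for that length, the forecast of 2.52 Å for C3-C7 proved 0.35 Å too long.

Lengths are one measure of a bond, and bond orders are another. Bond orders are Wiberg bond orders in the IAO basis and charges are IAO charges, at B3LYP-D3(BJ)/def2-SVP. The two forming bonds carry a C1-C9 bond order of 0.45 at the transition state and a C3-C7 bond order of 0.39. Inside partner A, the same structure has a C5-C8 bond order of 1.51, a C1-C5 bond order of 1.31 and a C8-C3 bond order of 1.34. Partner B shows a C9-C7 bond order of 1.37. Measured against the whole path, C1-C9 stands at 46% of its change in bond order, and C3-C7 stands at 41% of its change in bond order. On average the two forming bonds stand at 44% of their change in bond order, with a synchronicity of 0.94 at the transition state. On where the saddle point sits along the path, the blind forecast that the transition state would be central holds: the saddle point is central.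

That leaves the energy. What follows is electronic energy at PBE0-D3(BJ)/def2-TZVP on geometries from B3LYP-D3(BJ)/def2-SVP in the gas phase, with each barrier counted from the separated molecules, wherever nothing else is named. Reshaping the two molecules comes at a price, so look at each in turn. Partner A requires 26.6 kcal/mol of electronic energy to distort partner A into its transition-state shape at B3LYP-D3(BJ)/def2-SVP in the gas phase. Partner B requires 13.8 kcal/mol of electronic energy to distort partner B into its transition-state shape at B3LYP-D3(BJ)/def2-SVP in the gas phase. Against that price stands an electronic interaction energy of -19.4 kcal/mol between the two distorted partners at the transition state at B3LYP-D3(BJ)/def2-SVP in the gas phase. The step as a whole has a reaction energy that comes to -26.1 kcal/mol between the separate, relaxed molecules of the two sides, in electronic energy at PBE0-D3(BJ)/def2-TZVP//B3LYP-D3(BJ)/def2-SVP in the gas phase. A continuum medium can be tried as well. Going from the gas phase to the SMD (solvation model based on density) continuum model of toluene at B3LYP-D3(BJ)/def2-SVP, in electronic energy, moves the barrier, counted from the separated molecules, by 0.4 kcal/mol: the two values count as about the same. Back in the gas phase, the last thing to compare is the barrier across the methods. On the geometries optimised at B3LYP-D3(BJ)/def2-SVP, the saddle point's and those of the minima on both sides, the barrier in electronic energy above the separated molecules in the gas phase comes to 20.9 kcal/mol at B3LYP-D3(BJ)/def2-SVP, 30.0 kcal/mol at B3LYP/6-31G(d), 20.7 kcal/mol at M06-2X/6-31G(d), 24.8 kcal/mol at M06-2X/def2-TZVP and 21.3 kcal/mol at PBE0-D3(BJ)/def2-TZVP. The blind forecast of 21.0 kcal/mol for the barrier in electronic energy above the separated molecules at PBE0-D3(BJ)/def2-TZVP//B3LYP-D3(BJ)/def2-SVP in the gas phase proved 0.3 kcal/mol too low, which counts as a hit.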